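`CC(C)(C)/[CH:3]=[CH:8]/[CH2:9][SiH:5](C)C>>CC(C)(C)[C@H:3]([SiH:5](C)C)[CH:8]=[CH2:9]`

`C[SiH:5](C)[CH2:9]/[CH:8]=[CH:3]/c1cccc(C#N)c1>>C[SiH:5](C)[C@@H:3](c1cccc(C#N)c1)[CH:8]=[CH2:9]`

One class holds both reactions shown: taken from left to right as drawn, either one is a 1,3-silyl shift of an allylsilane.

A single group changes between the two structures: the tert-butyl member has a tert-butyl group where the 3-cyanophenyl member has a 3-cyanophenyl group. On the left-hand side of each reaction stands an allylsilane, a chain of three carbons, C3, C8 and C9, with the silicon atom Si5 bonded to the end carbon C9. On the right-hand side stands a silane with Si5 on the opposite end of that chain, at C3, and a terminal vinyl unit made of C8 and C9. The bonds change in the same way in both reactions. The Si5-C3 bond is new on the right-hand side. The Si5-C9 bond is gone. C9-C8 rises to a double bond, and C8-C3 drops to a single bond. The changed group sits on C3 on both sides, directly on an atom whose bonds change. On the left-hand side C3 is a carbon of the double bond; on the right-hand side it also holds Si5. In the tert-butyl member the quaternary carbon of the group is bonded to C3. In the 3-cyanophenyl member a ring carbon is bonded to C3, and the cyano group stands further off, at the meta position of the ring.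

What is compared throughout is the electronic reaction energy at B3LYP-D3(BJ)/def2-SVP; the structures of reactants and products were optimised once, in the gas phase, and both media use them; one definition serves both members: right-hand side less left-hand side, taken between the reactant and the product, each at its lowest located minimum; a difference of 1.0 kcal/mol or less is too close to call; above that, the lower reaction energy is the more negative or less positive one.

In the gas phase, 4.2 kcal/mol is computed as the reaction energy of the tert-butyl member, 5.4 kcal/mol as that of the 3-cyanophenyl member; the difference comes to 1.2 kcal/mol, and the lower value belongs to the tert-butyl member.

In a conductor-like polarizable continuum model of toluene the tert-butyl member shows a reaction energy of 4.2 kcal/mol, the 3-cyanophenyl member one of 5.4 kcal/mol; the two differ by 1.2 kcal/mol, with the tert-butyl member the lower.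

The 3-cyanophenyl member's reaction energy less the tert-butyl member's equals the energy of an exchange on paper, in which the 3-cyanophenyl member's reaction runs forwards and the tert-butyl member's backwards.

The tert-butyl member's reaction energy shifts by 0.0 kcal/mol between the gas phase and the conductor-like model of toluene; the 3-cyanophenyl member's shifts by 0.0 kcal/mol: the difference stays at +1.2 kcal/mol, the same to the tenth.

Within the class (241 counted pairs from 183 reactions), one reaction energy shifts by 0.1 kcal/mol and a pair's difference by 0.1 kcal/mol (median sizes); in eight pairs out of ten the difference changes by 0.3 kcal/mol at most; for the 133 pairs that can be ranked in the gas phase, the ranking in the conductor-like model of toluene is the same in 127, reversed in none and too close to call in 6; that count includes this pair.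

In the case of one more pair from this class, the difference in the gas phase serves as the estimate in the conductor-like model of toluene, to within 0.3 kcal/mol eight times out of ten; of the 133 ranked pairs the ranking survives in 127; for a single reaction energy the median shift, 0.1 kcal/mol, is not above the 0.1 kcal/mol by which a difference changes; whether the continuum model is right in itself, these counts do not say.

The rule holds exactly here: the difference is the same to the tenth at both settings; the tert-butyl member stays the lower member, in the gas phase and in the conductor-like model of toluene.

How often such an estimate holds was counted on some computed cases of the class; for further cases it may hold less often.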